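One bond forms and two break in `C[C:4]([CH3:3])([O:9][C:1](=[O:6])N(c1cncc(-c2cc3c(C)n[nH]c3cc2)n1)[C@@H](c1cc(F)c(cc1)F)CO)C>>c1c(c(F)cc(c1)[C@@H](CO)N([C:1]([OH:6])=[O:9])c1nc(cnc1)-c1cc2c(cc1)[nH]nc2C)F.[C:4](C)(=[CH2:3])C`: O6-H3 forms, while O9-C4 and C3-H3 break. In kind, the step is a loss of isobutene from a tert-butyl carbamate. Three further bonds change in the drawing: C1-O6 becomes single, and C1-O9 and C4-C3 each rise to a double bond.

Now the neighbours of the reacting atoms. C1 is the carbonyl carbon of the carbamate and carries O6, O9 and a nitrogen. That nitrogen bears the pyrazine ring and a stereocentre with a hydroxymethyl group and a difluorophenyl ring; none of these atoms has a bond that is made or broken in this step. On the other side of O9 stands C4, a carbon with three methyl groups. C3 is one of those methyl carbons, and H3 is one of its hydrogens. In the reactant, H3 sits on C3; in the product it sits on O6, and C4 has parted from O9 as part of the alkene.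

For the two bonds that break, the optimised reactant has O9-C4 at 1.47 Å at the reactant end of the path and a C3-H3 distance of 1.09 Å at the reactant end of the path. What do the three reacting bonds look like at the saddle point? How far does H3 stand from C3 and from O6, and how far is O9 from C4? The computed geometry has 1.45 Å for O6-H3 and 2.26 Å for O9-C4 and 1.23 Å for C3-H3 in the transition state. For comparison, the new bond in the calculation comes to an O6-H3 distance of 0.98 Å at the end of the path.

Distances give only part of the answer, so the next question is how far each bond has changed. Note that Wiberg bond orders were taken from GFN2-xTB. For the three reacting bonds, the computation returns O6-H3 with a bond order of 0.24 at the saddle point, O9-C4 with a bond order of 0.16 and C3-H3 with a bond order of 0.57. Around the carbonyl carbon, the two oxygens show C1-O6 with a bond order of 1.39 and C1-O9 with a bond order of 1.40. In the part that becomes the alkene, the computed structure has C4-C3 with a bond order of 1.35.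

How high is the climb to this structure? Gas-phase electronic energy is meant, measured from the minimum on the reactant side. The source of energies and geometries is OrbMol v2, a neural network potential. The potential imitates ωB97M-V/def2-TZVPD. A small network taught on like steps at the potential's target DFT level adjusted the electronic energies and left the geometries unchanged. The climb comes out as a 38.4 kcal/mol barrier. And where does the step finish? The full step carries a 9.5 kcal/mol reaction energy from the first minimum to the last, the products staying together as one complex. The path was traced from one initial conformer. Zero-point energy is not part of the electronic energies, and a hydrogen moves in this step. A hydrogen bond that is not drawn joins a hydroxyl hydrogen to O9 at all three points.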